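`c1c(O)ccc(C[C@H:4](C)[C@H:8]2[CH2:5][C@@H:6]([c:2]3ccc(cc3)O)[C@H:7]([CH2:9][CH2:3]2)[CH3:1])c1`

The part that moves is the carbon ring C8-C3-C9-C7-C6-C5, and we draw the whole molecule around it: `c1c(O)ccc(C[C@H:4](C)[C@H:8]2[CH2:5][C@@H:6]([c:2]3ccc(cc3)O)[C@H:7]([CH2:9][CH2:3]2)[CH3:1])c1`. What happens here is a cyclohexane ring leaving its chair. We walk round the ring and call out what sits on each atom. C8 carries C4, a branch carbon that holds a methyl group and a methylene, and that methylene leads out to a phenol ring, joined para to its hydroxyl group. Next along, C3 and C9 are bare methylenes. C7 carries the methyl group C1. Its neighbour C6 carries C2, the first carbon of a second phenol ring, again with the hydroxyl group para to the join. C5, another bare methylene, closes the ring between C6 and C8. The branch at C4, the methyl group and both phenol rings ride on the ring as passengers, and the ring atoms themselves do the folding. Behind both geometries and energies stands OrbMol v2, which is a neural network potential. The drawing gives us the connections and the configurations, and it leaves the pose of the ring open, which puts several questions on our board. How do C4, C1 and C2 stand in the chair we begin from? Does that chair have to be the lower one? What form does the ring reach, and how does its pucker change along the way? How high is the top, and where does the step end?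

We take the shape first. C4 on C8 is equatorial, C1 on C7 is axial and C2 on C6 is equatorial in the starting chair. The path starts from this chair, which need not be the lower one. A chair lies at the start and a twist-boat at the end. The ring's puckering amplitude moves from 0.58 Å through 0.58 Å at the top to 0.79 Å. With the three points in place, we turn to the energies. The potential was built to copy ωB97M-V in def2-TZVPD. We keep one reference for everything that follows. Gas-phase electronic energy is meant, measured from the starting form, where nothing else is named. Between the chair and the twist-boat we find a saddle point 11.9 kcal/mol above the start in electronic energy. A single starting conformer underlies the barrier. On the free-energy scale we write down 12.3 kcal/mol as the free energy of activation at 298 K (Grimme's treatment of low modes). The step ends 6.4 kcal/mol above its start in electronic energy. In free energy at 298 K, the end minus the start is 6.5 kcal/mol. The twist-boat then faces a return barrier of 5.5 kcal/mol in electronic energy. Other ways out of this chair, and the other chair, were not computed.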